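What changes in this cycloaddition when the trifluoromethyl group on the alkyne is replaced by a cyclopropyl group?

Let us start with the drawing: `O=c1o[cH:8][cH:6][cH:5][c:4]1C(F)(F)F.FC(F)(F)[C:1]#[CH:3]>>O=C1O[C@@H:8]2[CH:6]=[CH:5][C@@:4]1(C(F)(F)F)[C:1](C(F)(F)F)=[CH:3]2`. The ring is `O=c1o[cH:8][cH:6][cH:5][c:4]1C(F)(F)F`. Its C4 bears a trifluoromethyl group, while C8 bears a hydrogen and is bonded to the ring oxygen. The alkyne partner in this member is `[CH:3]#[C:1]C(F)(F)F`, with a trifluoromethyl group on C1 and a hydrogen on C3. The other member uses `[CH:3]#[C:1]C1CC1`, and there C1 bears a cyclopropyl group. Two bonds form, C4-C1 and C8-C3. The varied group therefore stands on an atom that gains a bond, and the new C4-C1 bond joins that atom to the carbon that bears the ring's trifluoromethyl group.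

The forecaster reasoned that the trifluoromethyl group on C4 would leave the ring short of electrons and wanting a donating partner. It reasoned that a cyclopropyl group would act as a weak donor to the alkyne, and that a trifluoromethyl group would drain it. The forecaster thought that two trifluoromethyl groups meeting across the forming C4-C1 bond would repel each other. The forecaster expected the cyclopropyl member to have the lower barrier, and it guessed a size for the gap.

Unless something else is named, an energy here is an electronic energy at ωB97M-V/def2-TZVP on geometries from B3LYP-D3(BJ)/def2-SVP in the gas phase, and a barrier is counted from the separated molecules. The blind forecast that the cyclopropyl member would have the lower barrier holds: the barrier in electronic energy above the separated molecules at ωB97M-V/def2-TZVP//B3LYP-D3(BJ)/def2-SVP in the gas phase for the trifluoromethyl member, 24.4 kcal/mol, is higher than that for the cyclopropyl member, 22.7 kcal/mol. On the size, the blind forecast of 3.0 kcal/mol for the gap by which the cyclopropyl member would lie below the other, both barriers taken in electronic energy above the separated molecules at ωB97M-V/def2-TZVP//B3LYP-D3(BJ)/def2-SVP in the gas phase, came out 1.3 kcal/mol too large, which counts as a hit. In the calculation, the barrier in electronic energy above the separated molecules at ωB97M-V/def2-TZVP//B3LYP-D3(BJ)/def2-SVP in the gas phase of the cyclopropyl member lies 1.7 kcal/mol below that of the trifluoromethyl member.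

Now look at the two transition states, one bond at a time. Bond orders are Wiberg bond orders in the IAO basis, at B3LYP-D3(BJ)/def2-SVP. The varied group stands on C1. The bond to ask about now is C4-C1. There, the share of its change in bond order that C4-C1 has made at the transition state of the cyclopropyl member, 16%, is smaller than that at the transition state of the trifluoromethyl member, 28%. At the other end of the alkyne stands C3 with its hydrogen, and the bond to ask about there is C8-C3. For this bond, the share of its change in bond order that C8-C3 has made at the transition state of the cyclopropyl member, 54%, is larger than that at the transition state of the trifluoromethyl member, 38%. At the transition state of the cyclopropyl member, C8-C3 is further along than C4-C1.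

How evenly do the two bonds change? The synchronicity at the transition state of the cyclopropyl member, 0.45, is smaller than that at the transition state of the trifluoromethyl member, 0.84. And how far have they come overall? The mean share of their change in bond order that the two forming bonds have made at the transition state of the trifluoromethyl member, 33%, and that at the transition state of the cyclopropyl member, 35%, are about the same. Where on the path do these structures stand? The transition state is early in both members.

Where does the step end? In each product, C5-C6 and C1-C3 are drawn as double bonds. Comparing the two ends, the reaction energy in electronic energy between the separate, relaxed molecules of the two sides at ωB97M-V/def2-TZVP//B3LYP-D3(BJ)/def2-SVP in the gas phase for the cyclopropyl member, -39.4 kcal/mol, is higher than that for the trifluoromethyl member, -40.9 kcal/mol.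

Does the share of its change that C4-C1 has made at the transition state go along with the barrier in this pair?

In this pair the lower barrier in electronic energy above the separated molecules at ωB97M-V/def2-TZVP//B3LYP-D3(BJ)/def2-SVP in the gas phase goes with the smaller share of its change in bond order that C4-C1 has made at the transition state.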